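`CC(C)[O:6][c:4]1[c:10](-[c:2]2[cH:1]ccc3ccc[cH:3][c:9]23)[c:5]2c(ccc[n:8]2)cc1`

The bond that turns in this molecule is C10-C2, the single link between a quinoline and a naphthalene: `CC(C)[O:6][c:4]1[c:10](-[c:2]2[cH:1]ccc3ccc[cH:3][c:9]23)[c:5]2c(ccc[n:8]2)cc1`. The step is a turn about the bond between two aromatic rings, by way of the flat form. All the figures in this note come from one calculated path, followed from end to end. The energies and geometries were computed with OrbMol v2, a neural network potential. Start with the drawing, and look at what sits around the link on each side. Next to the axis, C4 bears an ether oxygen, C5 belongs to a fused ring, C9 belongs to a fused ring and C1 bears a hydrogen. The ether oxygen O6 carries an isopropyl group, which hangs off the quinoline as the only loose chain in the molecule. N8 is the ring nitrogen of the quinoline and is bonded to C5. H3 sits on the naphthalene carbon bonded to C9, and H1 sits on C1.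

The drawing leaves several things open, and I put them to you as questions. Which atoms have to get past which? How far do the two ring systems depart from a right-angled stance on the way through, and how near do their edges come? Does the link itself stretch, and does the angle at C2 open? What does the passage cost, and do the two ends come out level?

Here is how I read the path. Going through the plane brings C4 past C1 and C5 past C9. The angle between the two ring planes is about 90° at the outset, 16° at the top and about 80° at the finish. The torsion C4-C10-C2-C9 is 163° at the top. Two edges of the molecule now meet, one on each side of the link. At the top, where C4 meets C1, O6···H1 is down to 2.09 Å. Where C5 passes C9, the nearest approach is N8···H3 at 2.08 Å. Then look at the link and the angle beside it. C10-C2 reads 1.51 Å at the top, against 1.49 Å at the outset and 1.49 Å at the finish. The angle C10-C2-C9 moves from 120° through 130° at the top to 120°.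

That leaves the energies. Gas-phase electronic energy is meant, counted from the first minimum, unless noted. The path crosses a saddle point 35.0 kcal/mol above the start in electronic energy and carries a barrier of 36.0 kcal/mol in free energy at 298 K, low modes after Grimme. The path was followed from one starting conformer. End minus start is 0.6 kcal/mol in electronic energy, too little to call one the lower. In free energy at 298 K the end lies at -0.2 kcal/mol against the start. Every one of these energies rests on the same trained model. The potential aims to copy ωB97M-V with def2-TZVPD. One route through the plane is the whole subject of this note. A second flat form, C4 beside C9, was left out.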